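`CC[B:9](CC)[CH2:7]/[CH:3]=[CH:4]/Cl>>CC[B:9](CC)[C@H:4](Cl)[CH:3]=[CH2:7]` and `CC[B:9](CC)[CH2:7]/[CH:3]=[CH:4]/c1ccoc1>>CC[B:9](CC)[C@@H:4](c1ccoc1)[CH:3]=[CH2:7]`.

The two reactions drawn here belong to one class: read from left to right, each is a 1,3-borotropic shift of an allylboron compound.

One change between the two structures: C4 bears a chlorine atom in the chloro member and, in the 3-furyl member, a 3-furyl group, a five-membered ring with one oxygen, bonded to C4 through a ring carbon that has no bond to that oxygen. Everything else in the drawings is identical, except that the two products are drawn with opposite configurations at C4, an arbitrary choice, since each reaction gives both enantiomers. Each reactant is an allylboron compound: B9 holds two ethyl groups and is bonded to the methylene carbon C7, C7 is bonded to C3, and C3 is double-bonded to C4. For both reactions: the bond B9-C4 forms and the bond B9-C7 breaks. C3-C4 drops to a single bond, and C7-C3 rises to a double bond. Note the position of the changed group: it is on C4 itself, an atom that gains a bond in the shift, and its own bond to C4 stays intact. The two ethyl groups on B9 take part in no drawn bond change. Each product has C4 bonded to B9, C3, one hydrogen and the changed group, plus a terminal vinyl unit, with C3 double-bonded to the methylene carbon C7. C4 is now a stereocentre, drawn with one defined configuration in each product.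

All barriers here come from one level, B3LYP-D3(BJ)/def2-SVP, in the gas phase; the geometries come from B3LYP-D3(BJ)/def2-SVP for both kinds of energy, the harmonic frequencies from the same level; either member's barrier starts from the reactant at its lowest located minimum; two barriers that lie 1.0 kcal/mol or less apart count as too close to call; the free energies are for 298.15 K, each molecule taken as an ideal gas at 1 atm.

For the chloro member the barrier in electronic energy is 15.1 kcal/mol, for the 3-furyl member it is 16.4 kcal/mol: the chloro member has the lower one, by 1.3 kcal/mol.

In free energy the barrier is 19.0 kcal/mol for the chloro member and 19.2 kcal/mol for the 3-furyl member, a gap of 0.2 kcal/mol: too close to call.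

Going from electronic energy to free energy, the barrier of the chloro member moves by +3.9 kcal/mol, that of the 3-furyl member by +2.8 kcal/mol: the gap (the 3-furyl member's barrier less the chloro member's) goes from +1.3 kcal/mol to +0.2 kcal/mol and so moves by 1.1 kcal/mol.

With 90 pairs of 91 reactions of this class counted, 2.5 kcal/mol is the median size of a barrier's move and 0.6 kcal/mol that of a gap's; eight of ten gaps move by 1.0 kcal/mol or less; where the gap is called in electronic energy, in 56 pairs, the order holds in free energy in 52, turns in none and is too close to call in 4; the count holds this pair too.

Turning to a further pair of the class, the estimate of the gap in free energy is the gap in electronic energy, to within 1.0 kcal/mol in eight cases of ten; a single barrier is another matter: its median move, 2.5 kcal/mol, is at least twice the gap's, 0.6 kcal/mol; the 1.0 kcal/mol comes from the spread of the gaps' moves and holds nothing of the error of the harmonic treatment.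

This pair's gap moves by 1.1 kcal/mol, beyond the 1.0 kcal/mol that eight of ten keep; the chloro member has the lower barrier in electronic energy; in free energy the two are too close to call.

How often such an estimate holds was counted on some computed cases of the class; for further cases it may hold less often.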